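`C[NH:7][CH2:6][C:9](C)(C)[O:2]N`

A: Begin with what both reactions share. A quaternary carbon, C9, carries two methyl groups and the aminooxy oxygen O2, and its neighbour C6 is a methylene carbon bonded to the amine nitrogen N7. In each reaction the oxygen and the nitrogen trade carbons. The methyl member reads `C[NH:7][CH2:6][C:9](C)(C)[O:2]N>>C[NH:7][C:9](C)(C)[CH2:6][O:2]N`, the hydrogen member `C[C:9](C)([O:2]N)[CH2:6][NH2:7]>>C[C:9](C)([NH2:7])[CH2:6][O:2]N`.

B: Let me list the bonds. C9-N7 forms and C6-O2 forms. C9-O2 breaks and C6-N7 breaks. At the transition state the reacting atoms form a ring of four atoms. Where does the change sit?

A: On N7 itself, an atom that gives up one bond and receives another. In one member N7 bears a methyl group, in the other a hydrogen at that position. Everything else is drawn alike.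

B: Then the questions. What does the group on N7 do to the barrier? How far has each bond to N7 come at the saddle point? What charge does N7 carry there?

A: The convention before any energy: energies are given in electronic energy at ωB97M-V/def2-TZVP//B3LYP-D3(BJ)/def2-SVP in the gas phase, unless something else is named, and a barrier is counted from the minimum at the reactant end of the path. For the barrier, the calculation finds that from the hydrogen member to the methyl member the barrier in electronic energy above the minimum at the reactant end of the path at ωB97M-V/def2-TZVP//B3LYP-D3(BJ)/def2-SVP in the gas phase goes down by 2.7 kcal/mol, from 84.0 kcal/mol to 81.3 kcal/mol.

B: Now the saddle points. What do bond order and charge mean in what comes next?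

A: Here by bond order is meant the Wiberg bond order in the IAO basis, by charge the IAO charge, at B3LYP-D3(BJ)/def2-SVP. The varied group stands on N7. The bonds to ask about are the two at that nitrogen. In the optimised structure, at the transition state of the methyl member, C6-N7 is less advanced than C9-N7. Turning to the other one, at the transition state of the hydrogen member, C9-N7 is further along than C6-N7.

B: And the two bonds at O2, set against those at nitrogen?

A: Take the breaking bond at the quaternary carbon: at the transition state of the methyl member, C9-N7 is less advanced than C9-O2, and C9-O2 is further along than C9-N7 at the transition state of the hydrogen member. For the new bond at the methylene carbon, at the transition state of the methyl member, C6-N7 is further along than C6-O2, and at the transition state of the hydrogen member, C6-N7 is further along than C6-O2.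

B: How long are the two contacts to oxygen?

A: In the computed geometry, C6-O2 at the transition state of the methyl member, 2.27 Å, is shorter than C9-O2, 2.48 Å. Likewise, C9-O2 at the transition state of the hydrogen member, 2.45 Å, is longer than C6-O2, 2.25 Å. Across the pair, the two members are about the same in the C9-N7 distance, the C6-O2 distance, the C9-O2 distance, the C6-N7 distance, the charge on C9, the charge on O2 and the charge on C6, all at the transition state.

B: That leaves the nitrogen out of the charges. What sits on it?

A: There the members part: the charge on N7 at the transition state of the methyl member, -0.26 e, is more positive than that at the transition state of the hydrogen member, -0.43 e.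

B: Where along the path does the saddle point lie?

A: By the calculation, the transition state is central in both members.

B: And where does the step end?

A: At the product side, the reaction energy in electronic energy between the minima at the two ends of the path at ωB97M-V/def2-TZVP//B3LYP-D3(BJ)/def2-SVP in the gas phase for the methyl member, 3.7 kcal/mol, is higher than that for the hydrogen member, 2.5 kcal/mol.

B: One more check. What are the barriers at the level of the geometries themselves?

A: The methyl member has a barrier for the methyl member of 81.0 kcal/mol in electronic energy above the minimum at the reactant end of the path at B3LYP-D3(BJ)/def2-SVP in the gas phase. The hydrogen member has a barrier for the hydrogen member of 83.2 kcal/mol in electronic energy above the minimum at the reactant end of the path at B3LYP-D3(BJ)/def2-SVP in the gas phase.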